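The reaction `C[Si](C)(C)O[C@H]1C[C@:2]2(C)[N:7]=[N:1][C@H:3]1[N:5]=[N:9]2>>C[Si](C)(C)O[C@H]1C[C:2](C)=[N:7][N:1]=[CH:3]1.[N:5]#[N:9]` has two bonds to break, C2-N9 and N5-C3, and none to make between atoms that start unbonded. The step drawn here, read from left to right, is a retro-Diels-Alder loss of dinitrogen from the bicyclic adduct of an azine and an alkene. The reactant `C[Si](C)(C)O[C@H]1C[C@:2]2(C)[N:7]=[N:1][C@H:3]1[N:5]=[N:9]2` is a bicyclic molecule in which three two-atom bridges link the ring carbons C2 and C3. One bridge is the nitrogen pair N7 and N1, joined to each other by a double bond; a second is the nitrogen pair N5 and N9, also joined by a double bond; the third is a methylene carbon on C2 and, on C3, a ring carbon bearing a trimethylsilyloxy group. Besides its two nitrogen neighbours and its link to the third bridge, C2 carries a methyl group, and C3 carries one hydrogen. The products are dinitrogen `[N:5]#[N:9]`, made up of N5 and N9, and the monocyclic `C[C:2]1=[N:7][N:1]=[CH:3][C@@H](O[Si](C)(C)C)C1`, whose six-membered ring consists of C2, N7, N1, C3 and the two carbons of the third bridge. In that ring, C2-N7 rises to a double bond, C3-N1 rises to a double bond, and N1-N7 drops to a single bond. Between the departing nitrogens, N9-N5 rises to a triple bond. The geometries come from B3LYP-D3(BJ)/def2-SVP and stay the same at both levels; a reaction energy is the difference between the separate, relaxed molecules of the two sides; the comparison is of electronic energies in the gas phase. This step's reaction energy is -35.8 kcal/mol at B3LYP/def2-SVP and -32.4 kcal/mol at B3LYP-D3(BJ)/def2-SVP: a shift of +3.4 kcal/mol. Over 538 counted steps of this class, the shift has its median at +5.4 kcal/mol; +4.8 kcal/mol to +5.9 kcal/mol holds eight of ten; this step, one of those counted, lies under that span. For a further step of this class, add 5.4 kcal/mol to its reaction energy at B3LYP/def2-SVP to estimate the one at B3LYP-D3(BJ)/def2-SVP, allowing 0.6 kcal/mol (how far the span above reaches from its median); the margin is on the shift between the two levels alone, not on how accurate either level is. Worked on this step, -35.8 kcal/mol plus 5.4 kcal/mol makes -30.4 kcal/mol, against -32.4 kcal/mol at B3LYP-D3(BJ)/def2-SVP, a gap of 2.0 kcal/mol, outside the margin.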